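The starting molecule `CC(C)C[C:7]#[C:4][CH2:3][O:1][CH:6]=[CH2:2]` carries a vinyl ether on one side and an alkyne on the other. O1 joins the vinyl carbon C6 to the methylene carbon C3, and C3 is bonded to the alkyne carbon C4. The far alkyne carbon C7 bears an isobutyl group, while the terminal vinyl carbon C2 bears only hydrogens. Counted along the chain, C2, C6, O1, C3, C4 and C7 are six atoms in a row, with the two ends, C2 and C7, unbonded in the reactant.

In the product `CC(C)C[C:7]([CH2:2][CH:6]=[O:1])=[C:4]=[CH2:3]` these ends are joined. C2-C7 forms and O1-C3 breaks. Around these two events the multiple bonds are redrawn: C6-O1 rises to a double bond, giving an aldehyde, and C2-C6 drops to a single bond. C3-C4 rises to a double bond, while C4-C7 is reduced from a triple to a double bond, so that C3, C4 and C7 make up an allene whose inner end C7 keeps the isobutyl group and now holds the chain to the aldehyde. At the saddle point the reacting atoms form a ring of six atoms.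

How high is the climb to that ring, what does the step release, and how does each number depend on the level at which the energy is evaluated? For what comes next, energies are given in electronic energy at B3LYP-D3(BJ)/def2-SVP in the gas phase, unless something else is named, and a barrier is counted from the reactant at its lowest located minimum. The saddle point and the minima on both sides were optimised at that level, and every other level named below is a single point on those geometries. For the climb the optimisation yields a barrier in electronic energy above the reactant at its lowest located minimum at B3LYP-D3(BJ)/def2-SVP in the gas phase that comes to 28.7 kcal/mol. Across the whole step the calculation finds a reaction energy in electronic energy between the separate, relaxed molecules of the two sides at B3LYP-D3(BJ)/def2-SVP in the gas phase that comes to -20.7 kcal/mol.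

The next level keeps the name of the method and exchanges the basis set, with the result of a barrier in electronic energy above the reactant at its lowest located minimum at B3LYP-D3(BJ)/def2-TZVP//B3LYP-D3(BJ)/def2-SVP in the gas phase that comes to 27.3 kcal/mol. Set against B3LYP-D3(BJ)/def2-SVP, B3LYP-D3(BJ)/def2-TZVP//B3LYP-D3(BJ)/def2-SVP lowers the barrier, counted from the reactant at its lowest located minimum, by 1.4 kcal/mol, both in electronic energy in the gas phase. The accompanying single points give a reaction energy in electronic energy between the separate, relaxed molecules of the two sides at B3LYP-D3(BJ)/def2-TZVP//B3LYP-D3(BJ)/def2-SVP in the gas phase that comes to -20.1 kcal/mol.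

A third level yields a barrier in electronic energy above the reactant at its lowest located minimum at PBE0-D3(BJ)/def2-TZVP//B3LYP-D3(BJ)/def2-SVP in the gas phase that comes to 29.5 kcal/mol. Set against B3LYP-D3(BJ)/def2-SVP, PBE0-D3(BJ)/def2-TZVP//B3LYP-D3(BJ)/def2-SVP moves the barrier, counted from the reactant at its lowest located minimum, by 0.8 kcal/mol, which counts as about the same, both in electronic energy in the gas phase. For the two sides of the step this treatment has a reaction energy in electronic energy between the separate, relaxed molecules of the two sides at PBE0-D3(BJ)/def2-TZVP//B3LYP-D3(BJ)/def2-SVP in the gas phase that comes to -20.4 kcal/mol.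

The fourth level returns a barrier in electronic energy above the reactant at its lowest located minimum at M06-2X/def2-TZVP//B3LYP-D3(BJ)/def2-SVP in the gas phase that comes to 34.8 kcal/mol. Set against B3LYP-D3(BJ)/def2-SVP, M06-2X/def2-TZVP//B3LYP-D3(BJ)/def2-SVP raises the barrier, counted from the reactant at its lowest located minimum, by 6.1 kcal/mol, both in electronic energy in the gas phase. Its value for the whole step is a reaction energy in electronic energy between the separate, relaxed molecules of the two sides at M06-2X/def2-TZVP//B3LYP-D3(BJ)/def2-SVP in the gas phase that comes to -16.0 kcal/mol.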